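Given the step `[CH2:9]=[O+:6][O-:3].C[C:1](C)=[CH2:8]>>C[C:1]1(C)[CH2:9][O:6][O:3][CH2:8]1`, the forecaster reasoned that O3 would carry the bulk of the negative charge and act as the nucleophilic end of the three-atom unit, with C9 as its electrophilic end. The step drawn here, read from left to right, is a 1,3-dipolar cycloaddition of a carbonyl oxide to an alkene. Partner A is `[CH2:9]=[O+:6][O-:3]`, which bears O3, O6 and C9, and partner B is `[CH2:8]=[C:1](C)C`, which bears C1 and C8. Two bonds form, C9-C1 and O3-C8, and the ring of the product runs through C1, C9, O6, O3 and C8. C9-O6 and C1-C8, both drawn double, each drop to a single bond. C1 bears two methyl groups, while C8 is a methylene end with no substituent.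

The forecaster pictured the nucleophilic oxygen reaching for the terminal carbon C8. It reasoned that the two methyl groups would stabilize any positive charge developing at C1 during the approach. From this the forecaster concluded that O3-C8 should be appreciably shorter than C9-C1 at the transition state. The forecaster thought the step should be facile because the dipole would lie high in energy and a strong carbon-carbon bond would form. It reasoned that the methyl groups should also make the alkene more nucleophilic and reduce the barrier further. The forecaster guessed a free energy barrier above the pre-reaction complex, and it guessed a length for each forming bond. The forecaster reasoned that a strongly exergonic step should have an early transition state, with both forming bonds still long.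

How far apart do the reacting ends stand at the saddle point? The calculation locates this structure with a single imaginary frequency of 243i cm-1. It has C9-C1 measuring 2.39 Å at the transition state, and the forecast of 2.50 Å for C9-C1 is 0.11 Å longer than the calculated value and counts as a hit. For the bond between oxygen and the methylene end, the optimised geometry has O3-C8 measuring 2.41 Å, and the forecast of 2.10 Å for O3-C8 is 0.31 Å shorter than the calculated value. The two forming bonds are nearly equal in length, so the guess that O3-C8 would be appreciably shorter than C9-C1 does not hold. The ring of the product has C9-C1 measuring 1.55 Å at the product end of the path and O3-C8 measuring 1.42 Å.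

How far have the bonds come in electronic terms? Charges are IAO charges and bond orders are Wiberg bond orders in the IAO basis, at B3LYP-D3(BJ)/def2-SVP. The saddle point carries a bond order of 0.22 for C9-C1 at the transition state and a bond order of 0.20 for O3-C8. Within the two partners, the same structure has a bond order of 1.41 for C9-O6 and a bond order of 1.66 for C1-C8. Expressed as progress, the two forming bonds have made 21% of their change in bond order on average, and the structure has a synchronicity of 0.95 at the transition state. On the look of this saddle point, the blind forecast that the transition state would be early holds: this is an early transition state. At the transition state, C9-C1 and O3-C8 are about equally far along. The path has a single stage. Along the reaction coordinate itself, of the stretching of the two forming bonds in the imaginary mode, C9-C1 makes up 64%.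

What do the orbitals of the two molecules offer each other? Partner A has the HOMO of partner A at -6.7 eV at B3LYP-D3(BJ)/def2-SVP and the LUMO of partner A at -2.6 eV at B3LYP-D3(BJ)/def2-SVP. Partner B has the HOMO of partner B at -6.7 eV at B3LYP-D3(BJ)/def2-SVP and the LUMO of partner B at 0.5 eV at B3LYP-D3(BJ)/def2-SVP. Between the two, the gap from the HOMO of partner B to the LUMO of partner A at B3LYP-D3(BJ)/def2-SVP, 4.1 eV, is smaller than the gap from the HOMO of partner A to the LUMO of partner B at B3LYP-D3(BJ)/def2-SVP, 7.2 eV. As for the charge that passes between them, partner B has given up 0.08 e of charge at the transition state, and partner A has taken up 0.08 e of charge at the transition state.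

The energies come next. What follows is free energy (harmonic, 1 atm) at ωB97M-V/def2-TZVP on geometries from B3LYP-D3(BJ)/def2-SVP in the gas phase wherever nothing else is named, with each barrier counted from the complex of the two partners. On the cost of reshaping each molecule for the saddle point, the electronic distortion energy of partner A at B3LYP-D3(BJ)/def2-SVP in the gas phase, 4.3 kcal/mol, and that of partner B, 3.5 kcal/mol, are about the same. Against that cost stands an electronic interaction energy of -10.8 kcal/mol between the two distorted partners at the transition state at B3LYP-D3(BJ)/def2-SVP in the gas phase. The step as a whole comes to a -55.6 kcal/mol reaction energy in free energy (harmonic, 1 atm) between the minima at the two ends of the path at ωB97M-V/def2-TZVP//B3LYP-D3(BJ)/def2-SVP in the gas phase. For the climb to the saddle point, keeping the structures of the saddle point and of the minima on both sides as B3LYP-D3(BJ)/def2-SVP gave them, the barrier in free energy (harmonic, 1 atm) above the complex of the two partners in the gas phase is 6.8 kcal/mol at B3LYP-D3(BJ)/def2-SVP, 8.1 kcal/mol at M06-2X/6-31G(d), 8.6 kcal/mol at ωB97X-D/6-311+G(d,p), 8.4 kcal/mol at ωB97X-D/def2-SVP and 8.5 kcal/mol at ωB97M-V/def2-TZVP. The blind forecast of 8.0 kcal/mol for the barrier in free energy (harmonic, 1 atm) above the complex of the two partners at ωB97M-V/def2-TZVP//B3LYP-D3(BJ)/def2-SVP in the gas phase lies 0.5 kcal/mol under the calculated value and counts as a hit.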